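Both reactions use the same imine, `C/[N:7]=[CH:1]/C1OCCO1`, with a carbon-nitrogen double bond between C1 and N7 and a five-membered ring holding two oxygen atoms on C1. Only the diene differs: the formyl diene `C=CC(=C)C=O` against the chloro diene `C=CC(=C)Cl`. Drawn with labels, the formyl case runs `O=C[C:9]([CH:2]=[CH2:4])=[CH2:6].C/[N:7]=[CH:1]/C1OCCO1>>C[N:7]1[CH2:6][C:9](C=O)=[CH:2][CH2:4][C@@H:1]1C1OCCO1`, and the chloro case has a chlorine atom in the same place. The varied group stands on C9, the inner diene carbon. C9 itself is in neither of the two bonds that form, but it is joined directly to C6, one of the two diene ends that react. The other end is C4, two bonds away from C9 through C2. C4-C1 and C6-N7 are the new bonds, and they close a six-membered ring of N7, C6, C9, C2, C4 and C1. In the product C1-N7, C2-C4 and C6-C9 drop to single bonds, and C2-C9 rises to a double bond.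

The forecaster reasoned that a neutral imine would be a poor partner. It thought the chloro diene would stay near unperturbed and offer no good polarity match, with a high barrier as the result. The forecaster judged that the formyl group would turn C6 into an acceptor for the nitrogen lone pair. It reasoned that negative charge on the carbon chain would spread onto the formyl oxygen. It expected the formyl member to have the lower barrier and guessed at the size of the gap.

What follows is electronic energy at ωB97M-V/def2-TZVP on geometries from B3LYP-D3(BJ)/def2-SVP in the gas phase, with each barrier counted from the separated molecules, wherever nothing else is named. The members are compared by their endo transition states, and the exo ones are left out. On the ranking of the two members, the blind forecast that the formyl member would have the lower barrier holds: the barrier in electronic energy above the separated molecules at ωB97M-V/def2-TZVP//B3LYP-D3(BJ)/def2-SVP in the gas phase for the formyl member, 18.5 kcal/mol, is lower than that for the chloro member, 25.5 kcal/mol. The blind forecast of 3.0 kcal/mol for the gap by which the formyl member would lie below the other, both barriers taken in electronic energy above the separated molecules at ωB97M-V/def2-TZVP//B3LYP-D3(BJ)/def2-SVP in the gas phase, came out 4.0 kcal/mol too small. In the calculation, with the formyl group on C9 in place of chlorine, the barrier in electronic energy above the separated molecules at ωB97M-V/def2-TZVP//B3LYP-D3(BJ)/def2-SVP in the gas phase of the formyl member lies 7.0 kcal/mol below that of the chloro member. The barrier in electronic energy above the separated molecules at B3LYP-D3(BJ)/def2-SVP in the gas phase for the formyl member, 10.5 kcal/mol, is lower than that for the chloro member, 17.5 kcal/mol.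

Now to the transition states, one bond at a time. C9 is bonded to C6. The bond to look at next is C6-N7. C6-N7 at the transition state of the chloro member, 2.13 Å, is longer than that bond at the transition state of the formyl member, 1.99 Å. The other new bond joins the far diene end to the imine carbon. C4-C1 at the transition state of the formyl member, 2.37 Å, is longer than that bond at the transition state of the chloro member, 2.15 Å.

By bond order is meant the Wiberg bond order in the IAO basis, at B3LYP-D3(BJ)/def2-SVP. The mean share of their change in bond order that the two forming bonds have made at the transition state of the chloro member, 39%, and that at the transition state of the formyl member, 37%, are about the same. Taking each member in turn, C4-C1 and C6-N7 are about equally far along at the transition state of the chloro member, while at the transition state of the formyl member, C6-N7 is further along than C4-C1. The transition state is early in both members. Evenness has a number too. The synchronicity at the transition state of the chloro member, 0.98, is larger than that at the transition state of the formyl member, 0.75.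

The step ends in the two products, each holding the new ring. The reaction energy in electronic energy between the separate, relaxed molecules of the two sides at ωB97M-V/def2-TZVP//B3LYP-D3(BJ)/def2-SVP in the gas phase for the chloro member, -36.9 kcal/mol, is higher than that for the formyl member, -40.4 kcal/mol.

Which distance at the transition state goes with the barrier in this pair?

In this pair the lower barrier in electronic energy above the separated molecules at ωB97M-V/def2-TZVP//B3LYP-D3(BJ)/def2-SVP in the gas phase goes with the shorter C6-N7 distance at the transition state.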